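Which bonds have to be made and broken in the step `COc1cccc([C:9]#[N+:2][N-:5][C:8](OC)=[O:3])c1>>COc1cccc(-[c:9]2[o:3][c:8](OC)[n:5][n:2]2)c1`, and how does this step stand within its class?

C9-O3 is the one bond that has to be made, and it joins the carbon at the end of the nitrile imine unit to the carbonyl oxygen. As drawn, from left to right, this step is a ring closure of an N-acyl nitrile imine to a 1,3,4-oxadiazole. The ring closes through the carbonyl oxygen of the alkoxycarbonyl group on nitrogen, not through that group's alkoxy oxygen.

The reactant is an open chain, neutral overall, with two formal charges in it. C9 is triply bonded to N2, which carries the formal positive charge; N2 is singly bonded to N5, which carries the formal negative charge; N5 is singly bonded to C8. Neither nitrogen bears a hydrogen. C8 is the carbonyl carbon of a methoxycarbonyl group, with O3 as its doubly bonded oxygen and a methoxy group as its third substituent. C9 bears a benzene ring that has a methoxy group meta to the point of attachment.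

The product is a neutral oxadiazole, a five-membered ring of O3, C8, N5, N2 and C9, with both formal charges gone. O3 is the ring oxygen, between C8 and C9, and N2 and N5 are the two adjacent ring nitrogens. The step breaks no bond outright; the other changes are changes of order. In the drawing of the ring with localised double bonds, N5-C8 rises to a double bond, C8-O3 drops to a single bond, and C9-N2, triple in the reactant, is a double bond. C9 has two neighbours in the reactant, N2 and the benzene ring, and O3 is its third in the product.

All energies are electronic energies in the gas phase; the two levels differ in how the energy is computed, not in the structures: the geometries are those of B3LYP-D3(BJ)/def2-SVP; a reaction energy is the difference between the reactant and the product, each at its lowest located minimum.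

The reaction energy of this step is -22.0 kcal/mol at B3LYP-D3(BJ)/def2-SVP, -30.6 kcal/mol at ωB97M-V/def2-TZVP; that is a shift of -8.6 kcal/mol.

Among the 134 steps counted for this class, the median shift is -8.9 kcal/mol, with eight of ten between -9.7 kcal/mol and -8.1 kcal/mol; this step, one of those counted, lies inside that span.

For a further step in this class, the reaction energy at ωB97M-V/def2-TZVP is estimated as the one at B3LYP-D3(BJ)/def2-SVP less 8.9 kcal/mol, allowing 0.8 kcal/mol (how far that span reaches from its median); such a margin covers the move from one level to the other and says nothing of the error left at the second.

For this step the rule yields -22.0 kcal/mol less 8.9 kcal/mol, that is -30.9 kcal/mol; the calculation at ωB97M-V/def2-TZVP has -30.6 kcal/mol, 0.3 kcal/mol away, inside the margin.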